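`c1cc(-c2oc3c(c(cc(O)c3C[N:4](Cc3ccco3)CCC[CH2:3][Br:1])O)c(c2O)=O)cc(O)c1O`

You have two bonds to watch, N4-C3 and C3-Br1, in the reaction as drawn: `c1cc(-c2oc3c(c(cc(O)c3C[N:4](Cc3ccco3)CCC[CH2:3][Br:1])O)c(c2O)=O)cc(O)c1O>>c1c(O)c(O)cc(c1)-c1oc2c(c(=O)c1O)c(O)cc(O)c2C[N+:4]1([CH2:3]CCC1)Cc1occc1.[Br-:1]`. N4-C3 forms and C3-Br1 breaks. The step is a displacement of bromide by an amine of the same chain, which closes a ring.

What sits on the reacting atoms? N4 carries three carbon arms: the chain that holds C3, a methylene linked to a furan ring, and a methylene linked to a fused ring system with hydroxyl groups on it. C3 is the fourth carbon of that chain, counted from N4, and it bears Br1. Now count the ring in the product: it is five-membered, with a formal positive charge on its nitrogen. Bromide stands beside it as an anion.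

For reference, the computation yields C3-Br1 at 1.95 Å in the path's first minimum and N4-C3 measuring 1.53 Å at the path's product end. How long are the two bonds at the transition state? The computed structure has lengths of 2.12 Å for N4-C3 and 2.46 Å for C3-Br1 in the transition state.

Now the bonding: GFN2-xTB provided the bond orders, of Wiberg's kind. How much of each bond is present at the saddle point? You find N4-C3 with a bond order of 0.27 in the transition structure, beside C3-Br1 with a bond order of 0.59.

How high does the barrier lie, then? Both energies and geometries were obtained with a neural network potential, OrbMol v2. For the energies, barriers count from the reactant-side minimum, as gas-phase electronic energy, save where noted. The step has a barrier of 23.5 kcal/mol. And where does the step finish? The calculation yields a reaction energy of -1.5 kcal/mol, from one end of the path to the other, the products lying together as an ion pair. A single starting conformer lies behind the barrier. The potential mimics ωB97M-V/def2-TZVPD.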